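What sits on the reacting atoms in `CC[C:9]1Cc2cc(OCCCOc3ccc(C(F)(F)F)cc3Cl)ccc2O1.N#C[CH:5]=[CH2:1]>>CC[C@@:9]1([CH2:1][CH:5]C#N)Cc2cc(OCCCOc3ccc(C(F)(F)F)cc3Cl)ccc2O1`? C9 is a ring carbon of the substrate, and it bears an ethyl group, a ring methylene and the ring oxygen. In the acrylonitrile, C1 is the methylene end and C5 carries the cyano group. In kind, the step is an attack of a carbon radical on an alkene that bears an acceptor group. Which bonds must change? C9-C1 forms, and C1-C5 becomes a single bond.

What can be inferred before any number is known? The forecaster reasoned that the radical at C9 would be nucleophilic and that the acrylonitrile would be strongly electrophilic. Such a polar match should lower the barrier noticeably. The forecaster expected a cost as well, since the radical would have to pyramidalise and give up some oxygen donation. It judged that trading a pi bond for a sigma bond should be clearly exothermic. That should imply an early transition state, with the forming C9-C1 bond expected to remain long. The forecaster also reasoned that the weak attraction between the bound partners would be partly given up, and that this should add to the barrier.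

Each of these claims needs testing. How long is the forming bond at the saddle point? The computed structure has C9-C1 measuring 2.35 Å at the transition state. The guess of 2.33 Å for C9-C1 turned out 0.02 Å too short. In the product, the same pair of atoms shows C9-C1 of length 1.55 Å at the path's product end. And what of the alkene bond? The calculation finds C1-C5 measuring 1.33 Å at the start of the path, then C1-C5 measuring 1.35 Å in the transition structure, then C1-C5 measuring 1.49 Å in the path's last minimum.

How large is the barrier? Any answer depends on its convention, and here the zero is the complex of the two partners, in gas-phase electronic energy. A neural network potential named OrbMol v2 produced both geometries and energies. The climb comes out as a 4.4 kcal/mol barrier. The blind forecast of 8.0 kcal/mol for the barrier lay 3.6 kcal/mol too high. One question remains: where does the step finish? It closes with a -22.6 kcal/mol reaction energy between the minima at either end. A single arrangement and conformer of the partners was followed, and a lower one may exist. The potential was trained to match ωB97M-V with def2-TZVPD.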